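Student: Looking only at `[CH2:6]=[CH:4][O:7][C@H:5]([CH:1]=[CH2:9])OC(C)C` and `CC(C)O/C=C\CCC=O`, how high should I guess the barrier, and what would the transition state look like?

Tutor: Let me answer through somebody who tried just that with nothing but the drawings. To the forecaster this was one cyclic shift over six atoms. It pictured the vinyl ether part made of O7, C4 and C6 and the allyl part made of C5, C1 and C9 changing all their bonds in a single motion.

Here is what the drawings show. The labelled reactant is `CC(C)O[C@H:5]([O:7][CH:4]=[CH2:6])[CH:1]=[CH2:9]`. O7 and C5 are joined by a single bond, and that link holds the two parts in one molecule. C6 and C9 are the two methylene ends. In the product C6-C9 is a new bond. O7-C5 breaks. The C4-C6 and C1-C9 double bonds drop to single bonds, C4 ends as the aldehyde carbon, and C5 ends in an enol ether double bond. C5 also carries the isopropoxy group throughout.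

That group is where the forecaster put its weight. The forecaster reasoned that the breaking carbon-oxygen bond would run ahead of the forming carbon-carbon bond, so that positive charge would gather on the allyl part and above all on C5. It reasoned that a second oxygen on C5 would stabilise this charge. From that it expected a barrier below that of an allyl vinyl ether without the extra oxygen. It also expected O7-C5 to be stretched further and C6-C9 to be formed less than in the plain case. The forecaster judged the reaction to be downhill, since a carbonyl bond would replace a carbon-oxygen single bond. It concluded that the transition state should look like the reactant rather than the product.

Now to what the calculation finds, beginning with geometry. At the saddle point the reacting atoms form a ring of six atoms in a chair shape. The forming bond comes with a C6-C9 distance of 2.49 Å at the transition state, to be set beside a C6-C9 distance of 1.55 Å at the product end of the path. On this distance, the blind forecast of 2.45 Å for C6-C9 at the transition state came out 0.04 Å too short, which counts as a hit. The breaking bond starts with an O7-C5 distance of 1.43 Å at the reactant end of the path, and the optimised saddle point has an O7-C5 distance of 2.01 Å at the transition state. The forecast of 2.05 Å for O7-C5 came out 0.04 Å too long, which counts as a hit.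

Next the energy, and a word on convention belongs here: barriers are counted from the minimum at the reactant end of the path; unless something else is named they are given in electronic energy, in the gas phase, at ωB97M-V/def2-TZVP//B3LYP-D3(BJ)/def2-SVP. The climb from the reactant minimum to the chair is a barrier in electronic energy above the minimum at the reactant end of the path at ωB97M-V/def2-TZVP//B3LYP-D3(BJ)/def2-SVP in the gas phase that comes to 29.7 kcal/mol. Set against that value, the blind forecast of 22.0 kcal/mol for the barrier in electronic energy above the minimum at the reactant end of the path at ωB97M-V/def2-TZVP//B3LYP-D3(BJ)/def2-SVP in the gas phase came out 7.7 kcal/mol too low. The whole step has a reaction energy in electronic energy between the minima at the two ends of the path at ωB97M-V/def2-TZVP//B3LYP-D3(BJ)/def2-SVP in the gas phase that comes to -15.2 kcal/mol.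

What remains is where on the path the saddle point lies, and bond orders are the measure for it. For what follows, bond orders are Wiberg bond orders in the IAO basis and charges are IAO charges, at B3LYP-D3(BJ)/def2-SVP. In these terms O7-C5 has covered 63% of the way to its product bond order at the transition state, while C6-C9 has covered 26% of the way to its product bond order. Over the pair, the two forming and breaking bonds have made 45% of their change in bond order on average. As for the position, the blind forecast that the transition state would be early does not hold: the transition state is central.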